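The forecaster could see the structures and the bonds that change, and it could see no number of the calculation.

The drawing it had in hand was this: `CC(C)(C)[N+:1](=[CH2:8])[O-:2].O=C(C(F)(F)F)[CH:5]=[CH2:3]>>CC(C)(C)[N:1]1[CH2:8][C@H:5](C(=O)C(F)(F)F)[CH2:3][O:2]1`. As drawn, from left to right, this step is a 1,3-dipolar cycloaddition of a nitrone to an alkene. Partner A is `[CH2:8]=[N+:1]([O-:2])C(C)(C)C`, which bears N1, O2 and C8, and partner B is `[CH2:3]=[CH:5]C(=O)C(F)(F)F`, which bears C3 and C5.

What do the structures themselves say? C8 starts out doubly bonded to N1, with the formal positive charge on N1 and the formal negative charge on O2. C3 is the methylene end of the alkene, and C5 is the alkene carbon that bears the trifluoroacetyl group. Two bonds form, C8-C5 and O2-C3. C8-N1 and C5-C3 each drop to a single bond, and N1-O2 is drawn single on both sides. The product holds a five-membered ring of N1, C8, C5, C3 and O2, with the tert-butyl group on N1 and the trifluoroacetyl group on C5.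

How would the transition state look from there? The forecaster judged the alkene electron-poor, so it expected the carbon-carbon bond to run ahead of the carbon-oxygen bond. It expected C8-C5 to be the shorter forming bond and O2-C3 the longer one. The forecaster reasoned that the trifluoroacetyl group should lower the barrier against a plain alkene. It expected the tert-butyl group on N1 to raise the barrier somewhat. From these two effects it guessed one figure for the barrier. The forecaster concluded that the transition state would be early because the forming bonds would still be long.

How high is the barrier in the calculation? Unless something else is named, barriers are counted from the separated molecules and given in electronic energy with zero-point energy, in the gas phase, at ωB97M-V/def2-TZVP//B3LYP-D3(BJ)/def2-SVP. The calculation gives an 8.2 kcal/mol barrier in electronic energy with zero-point energy above the complex of the two partners at ωB97M-V/def2-TZVP//B3LYP-D3(BJ)/def2-SVP in the gas phase. A second figure for the same saddle point is a 1.8 kcal/mol barrier in electronic energy with zero-point energy above the separated molecules at ωB97M-V/def2-TZVP//B3LYP-D3(BJ)/def2-SVP in the gas phase. The blind forecast of 10.5 kcal/mol for the barrier in electronic energy with zero-point energy above the separated molecules at ωB97M-V/def2-TZVP//B3LYP-D3(BJ)/def2-SVP in the gas phase turned out 8.7 kcal/mol too high.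

And the step as a whole? Its balance comes out as a reaction energy of -25.4 kcal/mol in electronic energy with zero-point energy between the separate, relaxed molecules of the two sides at ωB97M-V/def2-TZVP//B3LYP-D3(BJ)/def2-SVP in the gas phase.

What does reaching the saddle point cost each partner? The electronic distortion energy of partner A at B3LYP-D3(BJ)/def2-SVP in the gas phase, 9.5 kcal/mol, is smaller than that of partner B, 15.0 kcal/mol. Against that cost stands an electronic interaction energy of -29.9 kcal/mol between the two distorted partners at the transition state at B3LYP-D3(BJ)/def2-SVP in the gas phase.

How long are the forming bonds there? The optimised structure has a C8-C5 distance of 2.44 Å at the transition state. The forecast of 2.12 Å for C8-C5 turned out 0.32 Å too short. The bond to oxygen appears with an O2-C3 distance of 1.73 Å. The forecast of 2.35 Å for O2-C3 turned out 0.62 Å too long. The finished ring closes with a C8-C5 distance of 1.57 Å at the product end of the path and an O2-C3 distance of 1.43 Å.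

What of the electrons at the saddle point? By bond order is meant the Wiberg bond order in the IAO basis, by charge the IAO charge, at B3LYP-D3(BJ)/def2-SVP. Partner A has given up 0.22 e of charge at the transition state, and partner B has taken up 0.22 e of charge at the transition state.

How far have the bonds come? The forming pair shows C8-C5 with a bond order of 0.23 at the transition state and O2-C3 with a bond order of 0.60. Beside them stand C8-N1 with a bond order of 1.52, C5-C3 with a bond order of 1.28 and N1-O2 with a bond order of 1.12. C8-C5 has covered 22% of the way to its product bond order, and O2-C3 has covered 60% of the way to its product bond order. The two forming bonds have made 41% of their change in bond order on average. The forming pair gives a synchronicity of 0.54 at the transition state. Along the path O2-C3 changes before C8-C5, and along the path the bonds change in one stage. The forecaster's guess that C8-C5 would run ahead of O2-C3 and be the shorter forming bond does not hold. The blind forecast that the transition state would be early does not hold: the transition state is central.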